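`FC(F)/[C:4](=[O+:3]/[O-:8])[CH:9](F)F`

Start with the bonds to be made and broken, H9-O8 and H9-C9, and read them off the drawing: `FC(F)/[C:4](=[O+:3]/[O-:8])[CH:9](F)F>>FC(F)[C:4]([O:3][OH:8])=[C:9](F)F`. As drawn, from left to right, this step is a 1,4-shift of a hydrogen from the syn alkyl group of a carbonyl oxide to its end oxygen. What do you have on the left? The reactant is a carbonyl oxide: C4 is double-bonded to O3, which bears the positive formal charge, and O3 is joined to O8, which bears the negative one. C4 also carries two difluoromethyl groups, and the one built on C9 has H9 beside its two fluorines. And on the right? The product is a hydroperoxide with no formal charges. H9 passes from C9 to O8: H9-O8 forms and H9-C9 breaks. C4-O3 drops to a single bond, and C9-C4 rises to a double bond, with two fluorines on C9. The geometries are those optimised in the gas phase, and a solvent model enters by single-point energies on them; the level is B3LYP-D3(BJ)/def2-SVP throughout, and the kind of energy is electronic; every barrier is taken from the reactant at its lowest located minimum. In the gas phase this step's barrier is 24.8 kcal/mol; in a conductor-like polarizable continuum model of toluene it is 25.7 kcal/mol: a change of +0.9 kcal/mol. Taking the 62 counted steps of the class together, eight of ten shifts lie from +0.5 kcal/mol to +1.6 kcal/mol, around a median of +1.0 kcal/mol; this step belongs to those counted and lies within that span. When a further step of the class is taken up, add 1.0 kcal/mol to its barrier in the gas phase to estimate the one in the conductor-like model of toluene; the margin on that is 0.6 kcal/mol, the span's greatest distance from the median; the margin takes up the spread of the shift: how near a continuum model comes to a real solvent is another matter; more than half of the median shift is margin here (0.6 kcal/mol of 1.0 kcal/mol): the direction carries to a further step, the size much less so. Taking this step as the case, 24.8 kcal/mol plus 1.0 kcal/mol is 25.8 kcal/mol, while the conductor-like model of toluene gives 25.7 kcal/mol; the two lie 0.1 kcal/mol apart, inside the margin; without the 1.0 kcal/mol of the rule the gap is 0.9 kcal/mol.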